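`C[C:3](C)=[S+:4][O-:9].O=[N+]([O-])c1ccc([C:1]#[CH:7])cc1>>C[C:3]1(C)[S:4][O:9][C:1](c2ccc([N+](=O)[O-])cc2)=[CH:7]1`

`C[C:3](C)=[S+:4][O-:9].CC(=O)c1ccc([C:1]#[CH:7])cc1>>CC(=O)c1ccc([C:1]2=[CH:7][C:3](C)(C)[S:4][O:9]2)cc1`

One class holds both reactions shown: taken from left to right as drawn, either one is a 1,3-dipolar cycloaddition of a sulfine (a thiocarbonyl oxide) to an alkyne.

In both the 4-nitrophenyl member and the 4-acetylphenyl member, the left-hand side holds the same sulfine: C3 carries two methyl groups and is double-bonded to S4, and S4, with a positive formal charge, is bonded to O9, with a negative formal charge. Its partner on that side is a terminal alkyne, with a triple bond C7-C1 in which C7 carries a hydrogen and C1 carries an aryl group. The right-hand side of each reaction is one molecule, with a ring of five atoms running C3, S4, O9, C1, C7 and back to C3. Two bonds form, C3-C7 and O9-C1, and these close the ring. C3-S4 drops to a single bond. C7-C1 is a double bond on the right-hand side. The formal charges on S4 and O9 are gone. The one group that is changed is the group on C1: 4-nitrophenyl in the 4-nitrophenyl member, 4-acetylphenyl in the 4-acetylphenyl member. On each side it stands directly on C1, an atom whose bonds change. Within that group, the change lies at the ring carbon opposite the one bonded to C1, which bears a nitro group in the 4-nitrophenyl member and an acetyl group in the 4-acetylphenyl member. That ring carbon lies across the ring from the atoms whose bonds change.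

A difference of 1.0 kcal/mol or less is too close to call; above that, the lower reaction energy is the more negative or less positive one; only the kind of energy changes; level and medium stay B3LYP-D3(BJ)/def2-SVP and the gas phase; one definition serves both members: right-hand side less left-hand side, taken between the separate, relaxed molecules of the two sides; the same structures, optimised at B3LYP-D3(BJ)/def2-SVP, are used for both kinds of energy, and the harmonic frequencies come from that level; free energy is meant at 298.15 K, with each molecule as an ideal gas at 1 atm; where two molecules become one, the free motion of two is traded for vibration in one, and the entropy so lost puts the reaction energy in free energy above the electronic one. The 4-nitrophenyl member's reaction energy in electronic energy amounts to -60.3 kcal/mol, the 4-acetylphenyl member's to -60.1 kcal/mol; with a difference of 0.2 kcal/mol no lower member is named. Taken in free energy, the reaction energy is -44.5 kcal/mol in the 4-nitrophenyl member's case and -43.3 kcal/mol in the 4-acetylphenyl member's: a difference of 1.2 kcal/mol, and the 4-nitrophenyl member lies lower. Run the 4-acetylphenyl member's reaction forwards and the 4-nitrophenyl member's backwards, on paper: the energy of that exchange is the 4-acetylphenyl member's reaction energy less the 4-nitrophenyl member's. The shifts from electronic energy to free energy are +15.8 kcal/mol (the 4-nitrophenyl member) and +16.8 kcal/mol (the 4-acetylphenyl member); the difference reads +0.2 kcal/mol in electronic energy and +1.2 kcal/mol in free energy and so changes by 1.0 kcal/mol. From 461 reactions of this class 566 pairs were formed and counted: the median shift of a reaction energy is 17.2 kcal/mol in size, the median change of a difference 0.6 kcal/mol; eight in ten differences change by 1.0 kcal/mol or less; for the 435 pairs that can be ranked in electronic energy, the ranking in free energy is the same in 403, reversed in none and too close to call in 32; this pair was itself counted. In the case of one more pair from this class, the difference in free energy can be put equal to the one in electronic energy, a rule that is off by 1.0 kcal/mol or less eight times out of ten; in 403 of the 435 ranked pairs the lower member stays the same; single reaction energies are shifted at least twice as much, 17.2 kcal/mol against 0.6 kcal/mol in the median; what is measured is the change of the kind of energy, not the error of the harmonic treatment. This pair: a change of 1.0 kcal/mol in the difference, within the 1.0 kcal/mol that covers eight pairs in ten; the call is too close in electronic energy; in free energy the lower reaction energy belongs to the 4-nitrophenyl member.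

How often such an estimate holds was counted on some computed cases of the class; for further cases it may hold less often.

A basis as small as def2-SVP describes oxidised sulfur poorly. The electronic reaction energies are better taken from ωB97M-V/def2-TZVP, which on the same geometries gives -49.0 kcal/mol for the 4-nitrophenyl member and -48.9 kcal/mol for the 4-acetylphenyl member.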